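How high is the barrier in this step, `Fc1ccccc1[C:1]#[N+:3][S-:5].C[C:4](C)=[CH2:8]>>C[C:4]1(C)[C:1](c2ccccc2F)=[N:3][S:5][CH2:8]1`, and what does its transition state look like?

The forecaster thought that the chain of C1, N3 and S5 would be a high-energy, weakly bound unit. Let us read the drawing slowly with that thought in mind. As drawn, from left to right, this step is a 1,3-dipolar cycloaddition of a nitrile sulfide to an alkene. Partner A is `Fc1ccccc1[C:1]#[N+:3][S-:5]`, which bears C1, N3 and S5, and partner B is `[CH2:8]=[C:4](C)C`, which bears C4 and C8. In the drawing, C1 carries the fluorophenyl ring, C4 carries two methyl groups and C8 is a methylene end. Two bonds form, C1-C4 and S5-C8, while C1-N3 drops from a triple to a double bond and C4-C8 drops to a single bond. The product `CC1(C)CSN=C1c1ccccc1F` holds a five-membered ring.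

The forecaster reasoned that such a reactive unit would add readily, and that this should keep the barrier down. It reasoned that the transition state should then come early, with both forming bonds still long against their final lengths. The forecaster argued that sulfur would reach out from its long covalent radius, so S5-C8 should stand longer than C1-C4 even at comparable progress. It judged that the two methyl groups on C4 should hold C1 back somewhat.

Now we can open the calculation and take the questions one at a time. Energies are given in electronic energy at ωB97M-V/def2-TZVP//B3LYP-D3(BJ)/def2-SVP in the gas phase, unless something else is named, and a barrier is counted from the separated molecules. Your own question comes first, the height of the climb. The barrier in electronic energy above the separated molecules in the gas phase, always with the saddle point and the minima on both sides as optimised at B3LYP-D3(BJ)/def2-SVP, comes to 9.0 kcal/mol at B3LYP-D3(BJ)/def2-SVP, 14.9 kcal/mol at M06-2X/def2-TZVP, 12.2 kcal/mol at ωB97X-D/def2-SVP, 15.2 kcal/mol at ωB97X-D/def2-TZVP and 12.9 kcal/mol at ωB97M-V/def2-TZVP. The blind forecast of 9.5 kcal/mol for the barrier in electronic energy above the separated molecules at ωB97M-V/def2-TZVP//B3LYP-D3(BJ)/def2-SVP in the gas phase lies 3.4 kcal/mol under the calculated value. Past the saddle point the path runs on to the product, and the calculation places there a reaction energy in electronic energy between the separate, relaxed molecules of the two sides at ωB97M-V/def2-TZVP//B3LYP-D3(BJ)/def2-SVP in the gas phase that comes to -48.3 kcal/mol.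

Next, what does it cost to bring the two partners into the shape they have at the saddle point? The electronic distortion energy of partner A at B3LYP-D3(BJ)/def2-SVP in the gas phase, 18.7 kcal/mol, is larger than that of partner B, 9.5 kcal/mol. Set against this stands an electronic interaction energy of -19.1 kcal/mol between the two distorted partners at the transition state at B3LYP-D3(BJ)/def2-SVP in the gas phase.

Now look at the two forming bonds one at a time, each from its final length back to the saddle point. The optimised structures give C1-C4 at 1.54 Å at the product end of the path and C1-C4 at 2.29 Å at the transition state. The forecast of 2.30 Å for C1-C4 is 0.01 Å longer than the calculated value and counts as a hit. Over at sulfur, the calculation has S5-C8 at 1.84 Å at the product end of the path and S5-C8 at 2.62 Å at the transition state. The forecast of 2.45 Å for S5-C8 is 0.17 Å shorter than the calculated value.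

One question remains: how far along the path does the saddle point sit? To measure that we need bond orders. The charges are IAO charges and the bond orders are of Wiberg's kind, in the IAO basis, at B3LYP-D3(BJ)/def2-SVP. In the saddle-point structure the forming bonds carry a C1-C4 bond order of 0.28 at the transition state and an S5-C8 bond order of 0.31. Beside them the structure has a C1-N3 bond order of 2.13 and a C4-C8 bond order of 1.57. Put as progress, C1-C4 stands at 29% of its change in bond order, and S5-C8 stands at 32% of its change in bond order. S5-C8 and C1-C4 are about equally far along at the transition state, with a synchronicity of 0.95 at the transition state. On average the two forming bonds stand at 31% of their change in bond order at the transition state. The blind forecast that the transition state would be early holds: the saddle point is early.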